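`CCO[C:7](OCC)=[C:1]=O.C[C:3]#[CH:6]`

Two ethoxy groups sit on C7 of the ketene, C1 next to it carries only the oxygen, a methyl group sits on C3 of the alkyne and a hydrogen sits on C6, in `CCO[C:7](OCC)=[C:1]=O.C[C:3]#[CH:6]>>CCO[C:7]1(OCC)[C:1](=O)[CH:6]=[C:3]1C`. As drawn, from left to right, this step is a [2+2] cycloaddition of a ketene with an alkyne to a cyclobutenone. The ketene is a chain of three atoms joined by two double bonds: C7 to C1, then C1 to the oxygen. C7 is bonded through oxygen to each of the two ethyl groups, and these ethoxy groups stay intact in the step. C1 has two neighbours, the oxygen and C7. The alkyne is propyne, a three-carbon molecule with its triple bond between C3 and C6, and C6 is the terminal carbon. Both partners have two different ends, which leaves a choice of pairing. In this step C7 meets C3 and C1 meets C6. The bond C7-C3 forms between the carbon with the two ethoxy groups and the carbon with the methyl group. The bond C1-C6 forms between the carbonyl carbon and the carbon with the hydrogen. Two bonds form, and none breaks. C7-C1 drops to a single bond, and C6-C3 drops from a triple to a double bond. The carbon-oxygen double bond at C1 stays as drawn. The product has a four-membered carbon ring. In it C7 bears both ethoxy groups, C1 is the ring's ketone carbon, C6 bears its hydrogen and C3 its methyl group, with the ring double bond between these two. Barriers from the separated molecules, in electronic energy, in the gas phase, on geometries optimised at B3LYP-D3(BJ)/def2-SVP. From B3LYP-D3(BJ)/def2-SVP to B3LYP-D3(BJ)/def2-TZVP this step's barrier goes from 6.5 kcal/mol to 9.5 kcal/mol: by +3.0 kcal/mol. The class's own record, 33 steps computed alike: a median move of +2.9 kcal/mol, eight of ten from +2.2 kcal/mol to +3.8 kcal/mol: this step lies inside that span. In eight of ten or more of these steps the class's median, added to the barrier at B3LYP-D3(BJ)/def2-SVP, gave the barrier at B3LYP-D3(BJ)/def2-TZVP to within 0.9 kcal/mol: on a next step of the class computed alike allow for that much. This step's own sum, 9.4 kcal/mol, misses its barrier at B3LYP-D3(BJ)/def2-TZVP by 0.1 kcal/mol: within the allowance; taken as it is, the barrier at B3LYP-D3(BJ)/def2-SVP misses that at B3LYP-D3(BJ)/def2-TZVP by 3.0 kcal/mol; this step is one of the 33 steps counted.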